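In `[H]/[C-:5]=[N+:6](/C(N)O)[CH2:2]C>>C[CH2:2]/[CH:5]=[N:6]\C(N)O`, an ethyl group stands on the nitrogen N6, attached through its methylene carbon C2, and N6 is also bonded to C5, a carbon that bears one hydrogen. In this step, as in every member of its class, a carbon-carbon bond forms and a carbon-nitrogen bond breaks; the members are steps that start from one molecule, all from a public data set and recomputed here. Membership goes by the changing bonds and by which of them share an atom, not by what else the molecule bears; the largest member has 10 non-hydrogen atoms. The reactant is a single neutral molecule with two formal charges, plus on N6 and minus on C5, and these two atoms are joined by a double bond. N6 has three carbon neighbours: C5, C2 and a third carbon that bears an amino group, a hydroxyl group and one hydrogen. C2 carries a methyl group and two hydrogens. C5 has no neighbour besides N6 and its hydrogen, and in the reactant it is linked to C2 through N6 alone. The two changing bonds share C2: C2-N6 breaks and C2-C5 forms, so the ethyl group passes from N6 to the adjacent atom C5. The new bond in the product is C2-C5. C5 now bears the ethyl group and its hydrogen, N6 has two neighbours, and both formal charges are gone. Barriers from the minimum at the reactant end of the path, in electronic energy, in the gas phase, on geometries optimised at B3LYP-D3(BJ)/def2-SVP. This step's barrier reads 64.3 kcal/mol at M06-2X/def2-TZVP and 63.4 kcal/mol at ωB97M-V/def2-TZVP, a move by -0.9 kcal/mol. Among the 155 steps of its class computed alike the median move is -0.4 kcal/mol; between -1.3 kcal/mol and +1.2 kcal/mol lie eight of ten: this step lies inside that span. In the median the class hardly moves, by -0.4 kcal/mol: what matters is the allowance; what carries over to a next step computed alike is the barrier at M06-2X/def2-TZVP plus the class's median, with an allowance of 1.6 kcal/mol, as an estimate of the barrier at ωB97M-V/def2-TZVP: it held in eight of ten or more of these steps. This step's own barriers, 64.3 kcal/mol at M06-2X/def2-TZVP and 63.4 kcal/mol at ωB97M-V/def2-TZVP, differ by 0.9 kcal/mol; the class's median added gives a sum of 63.9 kcal/mol, 0.5 kcal/mol away: within the allowance. This step is one of the 155 steps counted.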